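`CC(C)[C:9]#[N+:7][O-:3].Cl[CH:6]=[CH2:2]>>CC(C)[C:9]1=[N:7][O:3][CH2:2][C@@H:6]1Cl`

`Fc1ccc([C:9]#[N+:7][O-:3])cc1.Cl[CH:6]=[CH2:2]>>Fc1ccc([C:9]2=[N:7][O:3][CH2:2][C@@H:6]2Cl)cc1`

The two reactions drawn here belong to one class: read from left to right, each is a 1,3-dipolar cycloaddition of a nitrile oxide to an alkene.

What stays the same in both reactions is the alkene and the working end of the nitrile oxide. The alkene is vinyl chloride: C2 is its methylene end, and C6 is the carbon that carries the chlorine. The nitrile oxide has a chain of three atoms, C9, N7 and O3, with a triple bond from C9 to N7, a formal plus charge on N7 and a formal minus charge on O3. Two bonds form, C9-C6 and O3-C2, and no bond breaks as drawn. C6-C2 drops to a single bond, and C9-N7 is drawn as a double bond in the product. The one group that differs sits directly on C9, an atom that gains a new bond. In the isopropyl member that group is an isopropyl group, joined to C9 through its central carbon. In the 4-fluorophenyl member it is a benzene ring joined to C9, with the fluorine on the ring carbon opposite that join. Each product is an isoxazoline, a five-membered ring of C9, N7, O3, C2 and C6, with the chlorine on C6 and the varied group on C9.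

Two barriers that lie 1.0 kcal/mol or less apart count as too close to call; both members' barriers are counted from the separated molecules; all barriers here are electronic energies in the gas phase; each structure is the one optimised at B3LYP-D3(BJ)/def2-SVP, whatever the level of its energy. At M06-2X/def2-TZVP one finds a barrier of 17.5 kcal/mol for the isopropyl member and of 18.6 kcal/mol for the 4-fluorophenyl member; the isopropyl member's is the lower by 1.1 kcal/mol. At ωB97M-V/def2-TZVP the calculation gives 14.4 kcal/mol for the isopropyl member and 15.5 kcal/mol for the 4-fluorophenyl member: the two lie 1.1 kcal/mol apart, and the isopropyl member has the lower barrier. With the change of level the isopropyl member's barrier moves by -3.1 kcal/mol and the 4-fluorophenyl member's by -3.1 kcal/mol: taken as the 4-fluorophenyl member's barrier less the isopropyl member's, the gap is +1.1 kcal/mol before the change and after, the same to the tenth. Taking the counted pairs of the class together, 935 pairs of 1,017 reactions, the sizes of the moves have these medians: 3.1 kcal/mol for a barrier, 0.2 kcal/mol for a gap; for eight of ten gaps the move is 0.5 kcal/mol or less; of the 511 pairs whose gap is called at M06-2X/def2-TZVP, the order at ωB97M-V/def2-TZVP is the same in 490, the reverse in none and too close to call in 21; the class's count takes in this pair too. If a further pair of this class is in question, take the gap at M06-2X/def2-TZVP as the estimate of the gap at ωB97M-V/def2-TZVP, usually to within 0.5 kcal/mol; a barrier by itself moves by 3.1 kcal/mol in the median, at least twice as far as a gap (0.2 kcal/mol); what is counted is what the change of level does to a pair's gap, not the error of either level. The gap of this pair moves by 0.0 kcal/mol, which lies within the 0.5 kcal/mol that covers eight cases of ten; and the order stands: the lower barrier is the isopropyl member's at M06-2X/def2-TZVP and at ωB97M-V/def2-TZVP.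

How often such an estimate holds was counted on some computed cases of the class; for further cases it may hold less often.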